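Question: what is meant by the barrier of the cycloaddition `C=C[N:4]=[N+:7]=[N-:6].C[C:1](C)=[CH:3]C=O>>C=C[N:4]1[N:7]=[N:6][C:1](C)(C)[C@@H:3]1C=O`, and which numbers may be quoted for it?

Answer. At the transition state the reacting atoms form a ring of five: C1, C3, N4, N7 and N6. The azide `C=C[N:4]=[N+:7]=[N-:6]` supplies the three nitrogen atoms, with N7 in the middle. The aldehyde `C[C:1](C)=[CH:3]C=O` supplies C1, which bears two methyl groups, and C3, which bears the formyl group. Two bonds form: N4-C3 is a new bond, and N6-C1 is a new bond. In the drawn structures C3-C1 drops to a single bond and N4-N7 drops to a single bond. The product `C=CN1N=NC(C)(C)[C@@H]1C=O` holds the same five atoms as a ring. In the transition state the formyl group is s-trans to the reacting C3-C1 double bond.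

How high is the saddle point, from where is the height counted, and what do other levels give for the same geometries?

A convention comes before any energy: the level is ωB97M-V/def2-TZVP//B3LYP-D3(BJ)/def2-SVP in the gas phase and the energies are given in electronic energy, unless something else is named; a barrier is counted from the separated molecules. Under that convention the calculation gives a 21.2 kcal/mol barrier in electronic energy above the separated molecules at ωB97M-V/def2-TZVP//B3LYP-D3(BJ)/def2-SVP in the gas phase.

The starting point of the count comes next. Two partners can meet in a complex on the way to the saddle point, and that complex is a zero of its own. Counted from it, the same saddle point has a 26.3 kcal/mol barrier in electronic energy above the complex of the two partners at ωB97M-V/def2-TZVP//B3LYP-D3(BJ)/def2-SVP in the gas phase. How far apart do the two zeros lie? In the optimised structures, counted from the complex of the two partners the barrier in electronic energy at B3LYP-D3(BJ)/def2-SVP in the gas phase is 5.5 kcal/mol higher than counted from the separated molecules. The depth of the complex is no sharp number here: in a double-zeta basis close partners borrow each other's basis functions, and that lowers both the complex and the transition state by a few kcal/mol against the separated molecules.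

The level of theory is the remaining item. As for the four levels side by side, keeping the structures of the saddle point and of the minima on both sides as B3LYP-D3(BJ)/def2-SVP gave them, the barrier in electronic energy above the separated molecules in the gas phase is 15.9 kcal/mol at B3LYP-D3(BJ)/def2-SVP, 22.2 kcal/mol at B3LYP/6-31G(d), 23.3 kcal/mol at M06-2X/def2-TZVP and 21.2 kcal/mol at ωB97M-V/def2-TZVP. Two of the shifts come next. Set against B3LYP-D3(BJ)/def2-SVP, B3LYP/6-31G(d)//B3LYP-D3(BJ)/def2-SVP raises the barrier, counted from the separated molecules, by 6.4 kcal/mol, both in electronic energy in the gas phase. Set against B3LYP-D3(BJ)/def2-SVP, M06-2X/def2-TZVP//B3LYP-D3(BJ)/def2-SVP raises the barrier, counted from the separated molecules, by 7.5 kcal/mol, both in electronic energy in the gas phase.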